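`C[N:4](C)Cc1ccoc1.[CH3:6][Br:9]`

In the amine, N4 carries two methyl groups and a methylene group, and that methylene is bonded to a carbon of a furan ring. C6 carries three hydrogens and Br9. As drawn, the reaction is `C[N:4](C)Cc1ccoc1.[CH3:6][Br:9]>>C[N+:4](C)(Cc1ccoc1)[CH3:6].[Br-:9]`. As drawn, from left to right, this step is a Menshutkin reaction (an amine with an alkyl halide). On the right, N4 bears a formal positive charge and four carbons, and Br9 stands alone as an anion. N4-C6 forms and C6-Br9 breaks.

From these structures the forecaster reasoned that the methylene would keep the furan ring out of conjugation with the lone pair on N4. The forecaster judged N4 to be an ordinary tertiary amine nitrogen, and it judged C6 the best possible carbon for such a displacement. Bromide was expected to be a good leaving group. The forecaster argued that the polar surroundings would lower the barrier. The forecaster reasoned that the furan arm would push the barrier above the value for the simplest amine. The forecaster reasoned that N4 would have to stand close to C6 before the carbon-bromine bond stretched, so it expected N4-C6 to change before C6-Br9. The forecaster judged that the coupling of the two changes would keep the transition state central. Both changes were expected to meet at one transition state, with one continuous stage and no intermediate.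

The calculation now takes up these questions. What follows is electronic energy at B3LYP-D3(BJ)/ma-def2-SVP (with p functions on hydrogen) in a conductor-like polarizable continuum model of acetonitrile wherever nothing else is named, with each barrier counted from the complex of the two partners; the geometries were optimised in that medium too. The bond orders are of Wiberg's kind, in the IAO basis and the charges are IAO charges. For the atoms N4, C6 and Br9 the calculation finds that 26% into the stretch of the path in which the bonds change, the electronic energy at B3LYP-D3(BJ)/ma-def2-SVP (with p functions on hydrogen) in a conductor-like polarizable continuum model of acetonitrile stands at 5.3 kcal/mol above the complex of the two partners; N4-C6 is 2.35 Å long (bond order 0.19), C6-Br9 is 2.23 Å long (0.73).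

Where does the transition state lie? The transition state comes at 37% of the stretch of the path in which the bonds change. As for its place judged by the bonds, the blind forecast that the transition state would be central does not hold: judged by how far the bond changes have come, the transition state is early. The height of the transition state comes out as a barrier of 6.1 kcal/mol in electronic energy above the complex of the two partners at B3LYP-D3(BJ)/ma-def2-SVP (with p functions on hydrogen) in a conductor-like polarizable continuum model of acetonitrile. Beside it stands a barrier of 10.9 kcal/mol in electronic energy above the complex of the two partners at ωB97M-V/def2-TZVP//B3LYP-D3(BJ)/ma-def2-SVP (with p functions on hydrogen) in a conductor-like polarizable continuum model of acetonitrile. The blind forecast of 21.0 kcal/mol for the barrier in electronic energy above the complex of the two partners at B3LYP-D3(BJ)/ma-def2-SVP (with p functions on hydrogen) in a conductor-like polarizable continuum model of acetonitrile came out 14.9 kcal/mol too high.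

On the two bonds themselves, N4-C6 is half changed at 53% of the stretch of the path in which the bonds change, and C6-Br9 is half changed at 46% of that stretch. The sequence of the two changes: the blind forecast that N4-C6 would change before C6-Br9 along the path has the numbers leaning against it: they put C6-Br9 ahead, though not by enough on every measure for a firm call.

Beyond the transition state, at N4, C6 and Br9, 100% into the stretch of the path in which the bonds change, the electronic energy at B3LYP-D3(BJ)/ma-def2-SVP (with p functions on hydrogen) in a conductor-like polarizable continuum model of acetonitrile stands at 22.8 kcal/mol below the complex of the two partners; N4-C6 is 1.57 Å long (bond order 0.88), C6-Br9 is 2.88 Å long (0.05). At 100% of that stretch the path is not yet at its end: the energy there lies 7.3 kcal/mol above the minimum at the product end of the path. The calculation gives a -30.1 kcal/mol reaction energy in electronic energy between the minima at the two ends of the path at B3LYP-D3(BJ)/ma-def2-SVP (with p functions on hydrogen) in a conductor-like polarizable continuum model of acetonitrile. The blind forecast that the path would run in one stage holds: the path runs in one stage.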